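Which bonds have to be broken and made, between which labelled atoms, in the step `COC(=O)[C:6]1=[C:7](C=O)[C@@H:8]2CC[C@H:3]1[C:2]2=[O:4]>>COC(=O)[C:6]1=[CH:3]CC[CH:8]=[C:7]1C=O.[C-:2]#[O+:4]`?

The step drawn here, read from left to right, is a cheletropic loss of carbon monoxide from a cyclic ketone to a diene.

The bonds to break are C8-C2 and C3-C2, the two links from the carbonyl carbon C2 to the ring carbons C8 and C3; no pair of atoms that is unbonded on the reactant side is bonded on the product side. The reactant is one molecule, a bicyclic ketone: a six-membered carbocycle spanned by a bridge that consists of a single carbonyl group. C8 and C3 are its bridgehead carbons, and each carries one hydrogen. C6 carries the methyl ester group, C7 carries the formyl group, and these two atoms share the ring double bond of the reactant. The product side holds two molecules. One is the diene, a six-membered carbocycle with two ring double bonds. The other is carbon monoxide, made up of C2 and O4, drawn with a formal negative charge on C2 and a formal positive charge on O4. C2-O4 rises to a triple bond. C8-C7 rises to a double bond, C6-C3 rises to a double bond, and C7-C6 drops to a single bond. C8 and C3 are saturated carbons on the reactant side and alkene carbons on the product side.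

The level is B3LYP-D3(BJ)/def2-SVP in the gas phase, for geometries and harmonic frequencies too; the class is one in which one molecule becomes two; a reaction energy here is the product side's energy less the reactant side's, taken between the separate, relaxed molecules of the two sides; 298.15 K, every species an ideal gas at 1 atm. For this step the calculation gives a reaction energy of 12.1 kcal/mol in electronic energy and of -2.8 kcal/mol in free energy: its correction is -14.9 kcal/mol. -12.2 kcal/mol is the entropy term by itself: splitting one molecule into two trades vibration for translation and rotation; the rest of the correction, -2.7 kcal/mol, is zero-point energy and thermal enthalpy. Over all 8,144 computed steps in which one molecule becomes two, whatever their class, none larger than 24 non-hydrogen atoms, around a median of -15.1 kcal/mol, four in five of the corrections lie from -17.1 kcal/mol to -13.3 kcal/mol; a step of an unknown class can go by this: take 15.1 kcal/mol off its electronic reaction energy, give or take 2.0 kcal/mol. That margin comes from the steps counted, most of which lose a small molecule, and does not hold for every class: many steps that split a molecule take off about 18 kcal/mol. In this one class 454 steps are counted: median correction -14.8 kcal/mol, four fifths of them between -15.3 kcal/mol and -14.1 kcal/mol; this step lies inside that range. Knowing the class sharpens the estimate: take 14.8 kcal/mol off the electronic reaction energy of a further step to reach the one in free energy, margin 0.7 kcal/mol, as far as that range reaches from the median; it is the correction's spread that the margin measures: how accurate the reaction energy is at this level is another matter. For this step the count of molecules alone leads to -3.0 kcal/mol, the calculation to -2.8 kcal/mol: a gap of 0.2 kcal/mol, inside the count's margin of 2.0 kcal/mol. The class's rule, worked likewise: 12.1 kcal/mol less 14.8 kcal/mol gives -2.7 kcal/mol, 0.1 kcal/mol from the computed -2.8 kcal/mol, inside the class's margin of 0.7 kcal/mol; here the class's rule comes nearer.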